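`C=C(c1ccccc1Cl)/[CH:2]=[CH:8]\[CH:6]=[CH:1]/[CH3:4]>>C=C(c1ccccc1Cl)[CH2:2]/[CH:8]=[CH:6]\[CH:1]=[CH2:4]`

`C=C(c1ccc(C(F)(F)F)cc1)/[CH:2]=[CH:8]\[CH:6]=[CH:1]/[CH3:4]>>C=C(c1ccc(C(F)(F)F)cc1)[CH2:2]/[CH:8]=[CH:6]\[CH:1]=[CH2:4]`

The two reactions drawn here belong to one class: read from left to right, each is a [1,5]-sigmatropic hydrogen shift.

Common to the 2-chlorophenyl member and the 4-(trifluoromethyl)phenyl member is the chain that reacts, an open-chain conjugated triene. A terminal methylene group is double-bonded to an unlabelled carbon, and that carbon is bonded to C2. C2 is double-bonded to C8, C8 is singly bonded to C6, C6 is double-bonded to C1, and C1 carries the methyl carbon C4, which holds H4. In each reaction one bond forms, H4-C2, and one breaks, H4-C4. The chain's double bonds shift in the same step: C8-C2 drops to a single bond, C6-C8 rises to a double bond, C1-C6 drops to a single bond, and C4-C1 rises to a double bond. The unlabelled carbon keeps its terminal methylene group and its benzene ring throughout. The one change between the members lies on that ring, which is attached next to C2, the atom that gains H4. The 2-chlorophenyl member has a chlorine atom on the ring carbon adjacent to the point of attachment; the 4-(trifluoromethyl)phenyl member has a trifluoromethyl group on the ring carbon opposite it. Both groups sit further off, outside the labelled chain. In each product, C2 is a methylene carbon linking the unlabelled alkene carbon to a diene whose double bonds are C6-C8 and C4-C1, with C4 as its terminal carbon.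

The geometries come from the gas phase for both media; electronic energy and the level B3LYP-D3(BJ)/def2-SVP apply to every barrier here; a gap is called only where it is larger than 1.0 kcal/mol; a barrier means, for both members, the height above the reactant at its lowest located minimum.

In the gas phase the barrier is 39.5 kcal/mol for the 2-chlorophenyl member and 37.9 kcal/mol for the 4-(trifluoromethyl)phenyl member; the gap is 1.6 kcal/mol, and the lower barrier is the 4-(trifluoromethyl)phenyl member's.

In a conductor-like polarizable continuum model of toluene the calculation gives 40.0 kcal/mol for the 2-chlorophenyl member and 38.1 kcal/mol for the 4-(trifluoromethyl)phenyl member; the 4-(trifluoromethyl)phenyl member's is the lower by 1.9 kcal/mol.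

From the gas phase to the conductor-like model of toluene the 2-chlorophenyl member's barrier moves by +0.5 kcal/mol and the 4-(trifluoromethyl)phenyl member's by +0.2 kcal/mol; with its sign, as the 4-(trifluoromethyl)phenyl member's barrier less the 2-chlorophenyl member's, the gap reads -1.6 kcal/mol and then -1.9 kcal/mol: a move of 0.3 kcal/mol.

Taking the counted pairs of the class together, 155 pairs of 114 reactions, the sizes of the moves have these medians: 0.2 kcal/mol for a barrier, 0.1 kcal/mol for a gap; for eight of ten gaps the move is 0.3 kcal/mol or less; among the 61 pairs with a called gap in the gas phase the order is the same in the conductor-like model of toluene for 59, the other way round for none and too close to call for 2; the count takes in this pair too.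

Where a further pair of the class comes in, the gap in the gas phase stands for the gap in the conductor-like model of toluene, give or take 0.3 kcal/mol in eight cases of ten; the barriers themselves move at least twice as far: 0.2 kcal/mol in the median against 0.1 kcal/mol; what is counted is what the change of medium does to a pair's gap, not the error of the continuum model.

This pair's gap moves by 0.3 kcal/mol, within the allowance of 0.3 kcal/mol; the order of the two holds, with the 4-(trifluoromethyl)phenyl member the lower in the gas phase as in the conductor-like model of toluene.

How often such an estimate holds was counted on some computed cases of the class; for further cases it may hold less often.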